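At what distance do the two atoms of the one new bond stand when this step passes its saddle point? The step as drawn is `CO[C:1](=[O:5])[N-:6][N+:8]#[C:7]c1ccc(C#N)cc1>>CO[c:1]1[o:5][c:7](-c2ccc(C#N)cc2)[n:8][n:6]1`. The step drawn here, read from left to right, is a ring closure of an N-acyl nitrile imine to a 1,3,4-oxadiazole. The ring closes through the carbonyl oxygen of the alkoxycarbonyl group on nitrogen, not through that group's alkoxy oxygen.

Start from the drawn reactant. A chain runs from the ester carbon C1 through the negatively charged N6 to the positively charged N8 and on to C7, which carries an aryl ring with a cyano group. C1 also bears the methoxy group and the doubly bonded O5. C7-N8 is drawn triple in the reactant. The product holds a five-membered ring with the methoxy group and the aryl ring as its two substituents. C7-O5 is the one bond that forms, and no bond is drawn as breaking. In the same step, C1-O5 drops to a single bond, C7-N8 drops to a double bond and N6-C1 rises to a double bond.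

The optimised structure has C7-O5 at 2.24 Å at the transition state, set beside C7-O5 at 1.38 Å at the product end of the path. By bond order is meant the Wiberg bond order in the IAO basis, by charge the IAO charge, at B3LYP-D3(BJ)/def2-SVP. How much bond order has the new contact acquired at that distance, and what has happened to the bonds around it? The calculation has C7-O5 with a bond order of 0.23 at the transition state, and C7-O5 has made 19% of its change in bond order. Around it, the same structure has N6-C1 with a bond order of 1.16, C1-O5 with a bond order of 1.56 and C7-N8 with a bond order of 2.16. The path runs in one stage, and the saddle point is early.

What happens to the charge at each end of the new bond on the way to this point? The calculation sets a charge of 0.10 e on C7 at the reactant end of the path beside a charge of 0.20 e on C7 at the transition state. At the other end, the pair is a charge of -0.49 e on O5 at the reactant end of the path and a charge of -0.47 e on O5 at the transition state.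

How high is the climb, and where does the step end? Read every energy as electronic energy at ωB97X-D/def2-SVP on geometries from B3LYP-D3(BJ)/def2-SVP in the gas phase unless the sentence names something else, and every barrier as measured from the minimum at the reactant end of the path. The computed step has a barrier of 9.2 kcal/mol in electronic energy above the minimum at the reactant end of the path at ωB97X-D/def2-SVP//B3LYP-D3(BJ)/def2-SVP in the gas phase. And with a continuum around the molecule? The barrier, counted from the reactant at its lowest located minimum, rises by 2.0 kcal/mol on the way from the gas phase into the SMD (solvation model based on density) continuum model of acetonitrile, at B3LYP-D3(BJ)/def2-SVP, in electronic energy. The step closes with a reaction energy in electronic energy between the minima at the two ends of the path at ωB97X-D/def2-SVP//B3LYP-D3(BJ)/def2-SVP in the gas phase that comes to -31.6 kcal/mol.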